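Two bonds have to form in `O=[C:5]=[C:1](Cl)Cl.FC(F)[C:3]#[C:8]C(F)(F)F>>O=[C:5]1[C:1](Cl)(Cl)[C:3](C(F)F)=[C:8]1C(F)(F)F`: C1-C3 and C5-C8. C1-C5 drops to a single bond, and the triple bond C8-C3 ends up as the double bond of the product. As drawn, from left to right, this step is a [2+2] cycloaddition of a ketene with an alkyne to a cyclobutenone. Partner A is `O=[C:5]=[C:1](Cl)Cl`, which bears C1 and C5, and partner B is `FC(F)[C:3]#[C:8]C(F)(F)F`, which bears C3 and C8.

What sits on the reacting atoms? C1 carries two chlorine atoms and C5 carries the oxygen. C3 bears the difluoromethyl group and C8 bears the trifluoromethyl group. The drawn product holds a four-membered ring. Several things are open here. Do the two new bonds grow at one pace, or does one run ahead of the other? Which partner gives electrons? How high is the climb, and where does the step end?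

Start with the geometry of the saddle point, since a length can be checked against the finished ring. The optimised structure has lengths of 2.94 Å for C1-C3 and 1.85 Å for C5-C8 at the transition state, against C1-C3 measuring 1.52 Å at the product end of the path and C5-C8 measuring 1.50 Å. Lengths alone leave the progress of each bond open, so bond orders are needed too. Charges are IAO charges and bond orders are Wiberg bond orders in the IAO basis, at B3LYP-D3(BJ)/def2-SVP. Which new bond has come further? The calculation gives a bond order of 0.43 for C5-C8 at the transition state and a bond order of 0.11 for C1-C3. C5-C8 has covered 43% of the way to its product bond order, while C1-C3 has covered 11% of the way to its product bond order. At the transition state, C1-C3 is less advanced than C5-C8, and the structure has a synchronicity of 0.41 at the transition state. And the two old multiple bonds? They stand at a bond order of 1.44 for C1-C5 at the transition state and a bond order of 2.37 for C8-C3. Where does this point lie between the two ends of the path? The two forming bonds have made 27% of their change in bond order on average, and this is an early transition state.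

The remaining questions concern energies. Unless the sentence names something else, read every energy as free energy (low modes after Grimme, 1 atm) at ωB97M-V/def2-TZVP on geometries from B3LYP-D3(BJ)/def2-SVP in the gas phase and every barrier as measured from the separated molecules. Which partner gives electrons? On the orbitals, the gap from the HOMO of partner B to the LUMO of partner A at B3LYP-D3(BJ)/def2-SVP, 6.6 eV, is larger than the gap from the HOMO of partner A to the LUMO of partner B at B3LYP-D3(BJ)/def2-SVP, 5.4 eV. The charges settle the direction: partner A has taken up 0.14 e of charge at the transition state. How high, then, is the climb? The saddle point stands at a barrier of 37.1 kcal/mol in free energy (low modes after Grimme, 1 atm) above the separated molecules at ωB97M-V/def2-TZVP//B3LYP-D3(BJ)/def2-SVP in the gas phase. Where does the step end? The four-membered ring comes out with a -38.6 kcal/mol reaction energy in free energy (low modes after Grimme, 1 atm) between the separate, relaxed molecules of the two sides at ωB97M-V/def2-TZVP//B3LYP-D3(BJ)/def2-SVP in the gas phase.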